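The bonds to be made and broken in `CCC/[C:2](=[N:3]\CC)[N:7](C)[C:9](C)=O>>CCC/[C:2]([N:3](CC)[C:9](C)=O)=[N:7]\C` are C9-N3, which forms, and C9-N7, which breaks. As drawn, from left to right, this step is a 1,3-shift of an acyl group between the two nitrogens of an amidine. The reactant `CCC/[C:2](=[N:3]\CC)[N:7](C)[C:9](C)=O` has C2 as its central amidine carbon, which carries a propyl chain, a double bond to N3 and a single bond to N7. N3 bears an ethyl group. N7 bears a methyl group and an acetyl group, whose carbonyl carbon is C9; beyond N7, C9 holds a methyl group and the carbonyl oxygen. C9 passes from N7 to N3 with both of these partners. N7-C2 rises to a double bond and C2-N3 drops to a single bond. In the product `CCC/[C:2](=[N:7]\C)[N:3](CC)[C:9](C)=O`, N7 has the methyl group as its one substituent beyond C2, while N3 holds the ethyl group and the acetyl group. Methyl on one nitrogen and ethyl on the other make the two ends of the amidine different, so the product is a constitutional isomer of the reactant and a distinct molecule. Every barrier here is an electronic energy at B3LYP-D3(BJ)/def2-SVP; the structures are the gas-phase ones throughout, and a solvent model is laid on them in single-point calculations; a barrier is counted from the reactant at its lowest located minimum. For this step the calculation gives a barrier of 29.9 kcal/mol in the gas phase and of 27.8 kcal/mol in a conductor-like polarizable continuum model of toluene; the shift with the change of medium is -2.1 kcal/mol. Taking the 86 counted steps of the class together, the shift of the barrier has -1.1 kcal/mol as its median and -2.0 kcal/mol to -0.4 kcal/mol as the span of eight in ten; this step belongs to those counted and lies below that span. If a further step of this class is in question, take 1.1 kcal/mol off its barrier in the gas phase to estimate the one in the conductor-like model of toluene; the margin that goes with the estimate is 0.9 kcal/mol (so far does the span reach from its median); the margin is on the shift alone, not on how true the continuum model is; more than half of the median shift is margin here (0.9 kcal/mol of 1.1 kcal/mol): the direction carries to a further step, the size much less so. On the present step 29.9 kcal/mol less 1.1 kcal/mol comes out at 28.8 kcal/mol, while the conductor-like model of toluene gives 27.8 kcal/mol, and that leaves 1.0 kcal/mol, outside the margin; with nothing taken off the gap would be 2.1 kcal/mol.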